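Question: for the addition of `CC(=O)[C:5]#[N+:9][O-:1]` to `[CH2:6]=[CH:8]OC`, which gives `CO[C@@H]1CC(C(C)=O)=NO1`, how high is the barrier, how long are the two forming bonds at the saddle point, and where along the way does that saddle point stand?

On seeing the structures, the forecaster thought of a cycloaddition in which a three-atom unit adds across a double bond. The forecaster reasoned that the acetyl group on the three-atom unit would pull its empty orbital down, and that the methoxy group on the alkene would push the filled orbital up. The main flow of electrons was therefore expected to run from the alkene into the other molecule, which should keep the enthalpic part of the climb small. The forecaster argued that bringing two molecules into one would add an entropic cost on top, and that the barrier in free energy should come out as the sum of these two parts. As to the lengths, the forecaster reasoned that the methoxy oxygen would steady positive character on the carbon that bears it, so that the alkene's electrons would move toward the methylene end. The carbon-carbon contact was thus expected to be the tighter of the two, while the carbon-oxygen contact was expected to stay the more open one. Finally, the forecaster judged that a reaction making two sigma bonds and a stable ring should release much energy, and that the saddle point should therefore look like the starting molecules.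

Now the structures as drawn. In the names used from here on, partner A is `CC(=O)[C:5]#[N+:9][O-:1]`, which bears O1, C5 and N9, and partner B is `[CH2:6]=[CH:8]OC`, which bears C6 and C8. The labelled reaction is `CC(=O)[C:5]#[N+:9][O-:1].CO[CH:8]=[CH2:6]>>CO[C@H:8]1[O:1][N:9]=[C:5](C(C)=O)[CH2:6]1`. Two bonds form: C5-C6 forms between the carbon end of the three-atom unit and the methylene carbon, and O1-C8 forms between the oxygen end and the carbon that carries the methoxy group. The product holds a ring of five atoms, made of O1, N9, C5, C6 and C8, with the acetyl group on C5. In the drawn structures C5-N9 drops to a double bond and C6-C8 drops to a single bond.

The geometry of the saddle point comes next. The optimised structure is marked by a single imaginary frequency of 304i cm-1, and the reacting atoms form a ring of five atoms there. On the carbon side it has a C5-C6 distance of 2.26 Å at the transition state, against a C5-C6 distance of 1.50 Å at the product end of the path. The blind forecast of 2.12 Å for C5-C6 at the transition state is 0.14 Å shorter than the calculated value and counts as a hit. On the oxygen side the calculation finds an O1-C8 distance of 2.84 Å, to be set beside an O1-C8 distance of 1.46 Å at the product end of the path. Concerning this second contact, the blind forecast of 2.50 Å for O1-C8 at the transition state is 0.34 Å shorter than the calculated value.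

How the motion over the saddle point is shared between the two contacts can be read from the imaginary mode: C5-C6 makes up 78% of the stretching of the two forming bonds in the imaginary mode, and O1-C8 makes up 22% of the stretching of the two forming bonds in the imaginary mode.

The next question is how much bonding has been made at that point. A word on terms is needed: by bond order is meant the Wiberg bond order in the IAO basis, by charge the IAO charge, at B3LYP-D3(BJ)/def2-SVP. In these terms, C5-C6 has covered 23% of the way to its product bond order at the transition state, and O1-C8 has covered 10% of the way to its product bond order. The bonds already present in the two partners appear as C5-N9 with a bond order of 2.08 and C6-C8 with a bond order of 1.66. As a mean over the new bonds, the two forming bonds have made 17% of their change in bond order on average. On the place of the saddle point along the way, the blind forecast that the transition state would be early holds: the transition state is early.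

The orbitals and the charge flow between the partners can be given as computed quantities. For the frontier orbitals, the gap from the HOMO of partner A to the LUMO of partner B at B3LYP-D3(BJ)/def2-SVP, 8.3 eV, is larger than the gap from the HOMO of partner B to the LUMO of partner A at B3LYP-D3(BJ)/def2-SVP, 3.9 eV. In the count of charge, partner B has given up 0.14 e of charge at the transition state.

What remains is the height of the climb. The convention is this: barriers are counted from the separated molecules; unless something else is named they are given in free energy (harmonic, 1 atm), in the gas phase, at ωB97M-V/def2-TZVP//B3LYP-D3(BJ)/def2-SVP. The ring closure as a whole comes with a reaction energy of -41.4 kcal/mol in free energy (harmonic, 1 atm) between the separate, relaxed molecules of the two sides at ωB97M-V/def2-TZVP//B3LYP-D3(BJ)/def2-SVP in the gas phase. For the climb itself the computed result is a barrier of 20.2 kcal/mol in free energy (harmonic, 1 atm) above the separated molecules at ωB97M-V/def2-TZVP//B3LYP-D3(BJ)/def2-SVP in the gas phase. Set against that number, the blind forecast of 20.0 kcal/mol for the barrier in free energy (harmonic, 1 atm) above the separated molecules at ωB97M-V/def2-TZVP//B3LYP-D3(BJ)/def2-SVP in the gas phase lies 0.2 kcal/mol under the calculated value and counts as a hit.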